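We write the step on the board and read off what sits on the reacting atoms: `C[CH:9]=[CH2:8].Fc1cc(F)cc([C:3](=[O:10])[O:2][OH:7])c1>>C[C@@H:9]1[CH2:8][O:7]1.Fc1cc(F)cc([C:3]([OH:10])=[O:2])c1`. As drawn, from left to right, this step is an epoxidation of an alkene by a peracid (the Prilezhaev reaction). On the left, C9 carries a methyl group and C8 is the methylene end of the double bond. We go through the other molecule atom by atom. O7 is the outer oxygen of the peroxy group, and it carries H7 and is joined to O2. O2 is joined to C3, which also bears the carbonyl oxygen O10 and a phenyl ring with two fluorine atoms.

Now we list the changes that the drawing demands. C8-O7 and C9-O7 form, H7-O10 forms, and O7-H7 and O7-O2 break. The product on the right has a three-membered ring holding one oxygen. C8-C9 drops to a single bond. On the acid side, O2-C3 rises to a double bond and C3-O10 drops to a single bond.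

From the structures one would expect the delivery of O7 to both alkene carbons, the loss of O7-O2 and the shift of H7 to O10 to pass through a single transition state with no intermediate. The forecaster inferred that the path would run in one stage. The forecaster reasoned that the methyl group on C9 would make the alkene a better nucleophile and would lower the barrier somewhat. It expected the two fluorine atoms on the ring to lower the barrier further. The forecaster judged that the transition state should be early for an exothermic step. The forecaster concluded that H7-O10 and O7-H7 should change together with neither leading the other.

Let us turn to the calculation and follow the path from the reactant end. We fix our terms here: energies are given in electronic energy at B3LYP-D3(BJ)/def2-SVP in the gas phase and a barrier is counted from the complex of the two partners, unless something else is named. By bond order is meant the Wiberg bond order in the IAO basis, by charge the IAO charge. We look at O7 and H7 and the bonds around them: once 1% of the stretch of the path in which the bonds change lies behind, the electronic energy at B3LYP-D3(BJ)/def2-SVP in the gas phase has come to 7.9 kcal/mol above the complex of the two partners; C8-O7 measures 2.44 Å (bond order 0.05), C9-O7 measures 2.48 Å (0.05), H7-O10 measures 1.74 Å (0.10), O7-H7 measures 0.99 Å (0.75), O7-O2 measures 1.48 Å (0.91).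

Where does the transition state lie? The transition state lies at 40% of the stretch of the path in which the bonds change. The blind forecast that the transition state would be early holds: at the transition state the several forming and breaking bonds stand, on average, at 27% of their change in bond order; under 40% counts as early and over 60% as late, so it is early; the per cent of the stretch measures something else, the place on the way.

How high is that saddle? The calculation gives a barrier that comes to 25.0 kcal/mol in electronic energy above the complex of the two partners at ωB97M-V/def2-TZVP//B3LYP-D3(BJ)/def2-SVP in the gas phase. Beside it stands a barrier that comes to 16.8 kcal/mol in electronic energy above the complex of the two partners at B3LYP-D3(BJ)/def2-SVP in the gas phase. The blind forecast of 14.0 kcal/mol for the barrier in electronic energy above the complex of the two partners at B3LYP-D3(BJ)/def2-SVP in the gas phase was 2.8 kcal/mol too low.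

Next, the shape of the path. The blind forecast that the path would run in one stage holds: the path has a single stage.

Do the bonds change together or one after the other? Along the path O7-H7 lags behind O7-O2. The blind forecast that the two bonds would change together along the path holds: along the path H7-O10 and O7-H7 change together.

We now return to O7-O2 and H7-O10 and read them with their neighbours: once 73% of the stretch of the path in which the bonds change lies behind, the electronic energy at B3LYP-D3(BJ)/def2-SVP in the gas phase has come to 5.1 kcal/mol above the complex of the two partners; C8-O7 measures 1.73 Å (bond order 0.70), C9-O7 measures 1.83 Å (0.59), H7-O10 measures 1.51 Å (0.26), O7-H7 measures 1.09 Å (0.59), O7-O2 measures 2.11 Å (0.16). From the point at 73% of that stretch the energy has 65.3 kcal/mol yet to fall to the minimum at the product end of the path. The step has a reaction energy of -60.2 kcal/mol in electronic energy between the minima at the two ends of the path at B3LYP-D3(BJ)/def2-SVP in the gas phase.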